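Note to self on a blind forecast. The forecaster could see the two drawn structures, the list of bonds that change, the level and the medium. It could see no energy, no length and no bond order.

The structures: the reactant is `O=[CH:1]CO[CH:3]=[O:2]`, an open chain with an aldehyde group at C1 and a formate group at C3. The product is `O=[C:1]1CO[CH2:3][O:2]1`, a ring of five atoms. Reading one drawing against the other: C1-H1 breaks, C3-H1 forms, C1-O2 forms, and C3-O2 drops to a single bond. The reacting atoms C1, H1, C3 and O2 make a ring of four atoms at the transition state.

Now the reasoning behind the guesses. The forecaster pictured a hydride handed from the aldehyde carbon to the formate carbon while the formate oxygen closes onto the aldehyde carbon. The forecaster reasoned that such a four-centre transfer would be costly, since nothing is there to polarise either carbonyl group. It thought that the hydrogen would have to bridge two carbons while both pi bonds are partly broken, but that count of pi bonds is mistaken: the step breaks only the formate's and keeps the aldehyde's. The forecaster judged both the giving and the taking carbonyl group to be of middling quality, and its barrier guess should be read on those grounds. For the look of the transition state, the forecaster expected a central one, with the hydrogen roughly between the two carbons and its new bond to C3 stretched. The forecaster also expected the new carbon-oxygen bond to be long at that point, since it thought the oxygen attack would be less advanced than the hydride shift.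

The data set of Grambow, Pattanaik and Green gives the saddle point and the energies at B97-D3/def2-mSVP: electronic energies in the gas phase, each side as the set optimised it. Ours, at B3LYP-D3(BJ)/def2-SVP on the set's geometries, are the bond orders (Wiberg, IAO basis), the IAO charges and any energy named at that level. The set checked that the motion of the imaginary mode fits the bonds that change, and it reports no path followed down from the saddle point. In the set the step runs the other way round, from the side told here as the product; the barrier at the set's level is counted from the set's own energies of the saddle point and of the side told here as the reactant.

Geometry comes before energies in these notes. For the bond that breaks, the optimised structures have C1-H1 at 1.12 Å in the reactant and C1-H1 at 1.57 Å at the transition state. For the hydrogen's new bond, the saddle point has C3-H1 at 1.33 Å, against C3-H1 at 1.10 Å in the product. On that length, the blind forecast of 1.35 Å for C3-H1 at the transition state came out 0.02 Å too long, which counts as a hit. The ring-closing contact shows C1-O2 at 1.99 Å, to be set beside C1-O2 at 1.38 Å in the product. The blind forecast of 1.95 Å for C1-O2 at the transition state came out 0.04 Å too short, which counts as a hit.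

Next question: how far has each bond come in bond order? For the two bonds to hydrogen: C1-H1 has made 68% of its change in bond order, and C3-H1 has made 58% of its change in bond order. For the ring closure, C1-O2 has made 33% of its change in bond order. Two facts worth keeping side by side: at the transition state, C1-H1 is further along than C1-O2, and at the transition state, C3-H1 is further along than C1-O2. The carbonyl bond of the formate group has a bond order of 1.32 for C3-O2 at the transition state. Over the whole set, the three forming and breaking bonds have made 53% of their change in bond order on average. As to where the saddle point sits, the blind forecast that the transition state would be central holds: the saddle point is central.

Charges, for the record. The hydrogen is H1 with a charge of 0.10 e in the reactant and H1 with a charge of 0.02 e at the transition state. The carbon it is bonded to in the reactant is C1 with a charge of 0.26 e in the reactant and C1 with a charge of 0.42 e at the transition state. The vibrational analysis has a single imaginary frequency of 1163i cm-1.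

Energies. The two sides differ by a reaction energy of -3.1 kcal/mol. The way back has a 64.9 kcal/mol reverse barrier above the product. In the forward direction the calculation gives a 61.8 kcal/mol barrier above the reactant. Here the blind forecast of 42.0 kcal/mol for the barrier came out 19.8 kcal/mol too low.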